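Look at the two molecules as drawn before anything else. The first is `C[C:7](O)=[O:1]`: C7 carries a methyl group and a hydroxyl group, and it is doubly bonded to O1. The second is `CC[C:4](=[CH2:8])[CH3:2]`: C4 carries an ethyl group, a double bond to the methylene end C8, and the methyl carbon C2, one of whose hydrogens is H2. The product is `CC[C:4]([CH2:8][C:7](C)(O)[OH:1])=[CH2:2]`, in which C7 bears two hydroxyl groups.

Which bonds must change? C7-C8 forms and O1-H2 forms, while C2-H2 breaks. C8-C4 drops to a single bond, C4-C2 rises to a double bond, and C7-O1 drops to a single bond. Count the reacting atoms round: O1, C7, C8, C4, C2, H2. At the transition state they form a ring of six atoms.

What would you expect with only these drawings in hand? A forecaster reasoned that the hydroxyl group on C7 should stabilise the carbonyl group, so that C7 should be a poor partner for attack by carbon. It thought that the alkene would bring no special help and that the product would gain little from forming. From this the forecaster concluded that the barrier should be well above that of reactive partners of this kind, and that the transition state would be late. For the hydrogen, the forecaster pictured H2 roughly midway between C2 and O1, so the two bonds to H2 were expected to change together. The forecaster also expected a single passage over one transition state, with no hidden intermediate on the way down.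

Now walk the path from the reactant end. Two conventions come in here: the level is B3LYP-D3(BJ)/def2-SVP in the gas phase and the energies are given in electronic energy, unless something else is named; a barrier is counted from the complex of the two partners. Also, the bond orders are of Wiberg's kind, in the IAO basis and the charges are IAO charges.

Where do the atoms stand at the start of the stretch? Watch the gap between the two carbons and the position of H2 on its methyl carbon: 2% into the stretch of the path in which the bonds change, the electronic energy at B3LYP-D3(BJ)/def2-SVP in the gas phase stands at 15.3 kcal/mol above the complex of the two partners; C7-C8 is 2.44 Å long (bond order 0.06), O1-H2 is 1.87 Å long (0.04), C2-H2 is 1.10 Å long (0.89).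

Next, move on to the top of the profile and look at the same three bonds again, above all at where H2 sits between its two neighbours: 49% into that stretch the energy stands at 42.5 kcal/mol; C7-C8 is 2.04 Å long (bond order 0.48), O1-H2 is 1.24 Å long (0.43), C2-H2 is 1.38 Å long (0.42).

How high is the top? The path's own level has a barrier of 42.5 kcal/mol in electronic energy above the complex of the two partners at B3LYP-D3(BJ)/def2-SVP in the gas phase. An energy on the same geometry yields a barrier of 46.4 kcal/mol in electronic energy above the complex of the two partners at ωB97M-V/def2-TZVP//B3LYP-D3(BJ)/def2-SVP in the gas phase. As for the height, the blind forecast of 47.0 kcal/mol for the barrier in electronic energy above the complex of the two partners at B3LYP-D3(BJ)/def2-SVP in the gas phase came out 4.5 kcal/mol too high.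

Where on the path does the top lie? The blind forecast that the transition state would be late does not hold: judged by how far the bond changes have come, the transition state is central.

Now the sequence of the two bonds to H2. The forecast that the two bonds would change together along the path is left without a verdict here.

That leaves the shape of the whole path: the forecast that the path would run in one stage holds: the path runs in one stage.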